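`c1ccc([C:6]#[N+:7][S-:8])cc1.C/[CH:3]=[CH:4]/c1ccoc1>>C[C@@H:3]1[C:6](c2ccccc2)=[N:7][S:8][C@H:4]1c1ccoc1`

`c1ccc([C:6]#[N+:7][S-:8])cc1.C/[CH:3]=[CH:4]/c1ccco1>>C[C@H:3]1[C:6](c2ccccc2)=[N:7][S:8][C@@H:4]1c1ccco1`

The two reactions shown share their class: either one, taken from left to right as drawn, is a 1,3-dipolar cycloaddition of a nitrile sulfide to an alkene.

The same nitrile sulfide stands on the left-hand side of both reactions: a phenyl group sits on C6, C6-N7 is drawn as a triple bond, N7 carries the positive formal charge and S8 the negative one. Its partner in each reaction is an alkene with a double bond C3-C4, a methyl group on C3 and a furyl group on C4. The right-hand side of each reaction is one neutral molecule with a new five-membered ring. That ring runs through C3, C6, N7, S8 and C4, in this order. Two bonds form in both reactions: C6-C3 and S8-C4. C3-C4 drops to a single bond, and C6-N7, triple on the left-hand side, stands as a double bond on the right-hand side. No link between two atoms is gone altogether.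

The one group changed is the furyl group, and the change lies in which atom of the furan ring is bonded to C4. In the 3-furyl member, that atom is a carbon with two carbon neighbours in the furan ring, and the ring oxygen lies two bonds from it. In the 2-furyl member, that atom is a carbon bonded directly to the ring oxygen. On both sides of each reaction the group sits on C4, an atom whose bonds change, while the ring oxygen stands further off.

Right-hand side less left-hand side, taken between the separate, relaxed molecules of the two sides: that is either member's reaction energy; reactants and products keep the structures optimised at B3LYP-D3(BJ)/def2-SVP, at whichever level their energy is computed; lower means more negative or less positive, and a lower member is named only where the two differ by more than 1.0 kcal/mol; neither the kind of energy nor the medium changes: each number is an electronic reaction energy in the gas phase.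

At B3LYP-D3(BJ)/def2-SVP, -40.5 kcal/mol is computed as the reaction energy of the 3-furyl member, -38.7 kcal/mol as that of the 2-furyl member, so that the 3-furyl member lies 1.8 kcal/mol lower.

For the reaction energy at B3LYP-D3(BJ)/def2-TZVP the calculation returns -37.0 kcal/mol for the 3-furyl member and -35.2 kcal/mol for the 2-furyl member; the two differ by 1.8 kcal/mol, with the 3-furyl member the lower.

Run the 2-furyl member's reaction forwards and the 3-furyl member's backwards, on paper: the energy of that exchange is the 2-furyl member's reaction energy less the 3-furyl member's.

The step from B3LYP-D3(BJ)/def2-SVP to B3LYP-D3(BJ)/def2-TZVP changes the reaction energy of the 3-furyl member by +3.5 kcal/mol and that of the 2-furyl member by +3.5 kcal/mol: the difference stays at +1.8 kcal/mol, the same to the tenth.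

The count for this class covers 1,143 pairs built from 638 reactions: the median sizes are 3.6 kcal/mol for the shift of a reaction energy and 0.5 kcal/mol for the change of a difference; in eight pairs out of ten the change stays at 1.1 kcal/mol or less; a lower member is named at B3LYP-D3(BJ)/def2-SVP in 887 pairs; at B3LYP-D3(BJ)/def2-TZVP that member stays lower in 827, gives way in none, and the call is too close in 60; the pairs counted for the class include this pair.

For a pair of the class that was not counted, take the difference at B3LYP-D3(BJ)/def2-TZVP to be its value at B3LYP-D3(BJ)/def2-SVP: within 1.1 kcal/mol of that value eight times out of ten; of the 887 ranked pairs the ranking survives in 827; one reaction energy alone shifts by 3.6 kcal/mol in the median, at least double the 0.5 kcal/mol of a difference; whether either level is right in itself, these counts do not say.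

In this pair the difference is the same to the tenth at both settings, within the rule's 1.1 kcal/mol; the ranking is the same both times: the 3-furyl member lies lower at B3LYP-D3(BJ)/def2-SVP and at B3LYP-D3(BJ)/def2-TZVP.

How often such an estimate holds was counted on some computed cases of the class; for further cases it may hold less often.

On the same geometries the more reliable ωB97M-V/def2-TZVP gives reaction energies of -49.3 kcal/mol for the 3-furyl member and -47.9 kcal/mol for the 2-furyl member.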